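Which bonds have to be made and broken in `C[C:3](C)=[CH:6][CH2:9][S@:4](C)=[O:8]>>C[C:3](C)([CH:6]=[CH2:9])[O:8][S:4]C`? C3-O8 forms and C9-S4 breaks. As drawn, from left to right, this step is a [2,3]-sigmatropic rearrangement of an allylic sulfoxide or selenoxide (the Mislow-Evans type). What is the reactant? It is a sulfoxide: S4 carries a methyl group, a double bond to O8 and the methylene carbon C9, and the sulfur is drawn with a defined configuration. What sits at the other end of the allyl chain? C9 is joined to C6, a carbon with one hydrogen, and C6 is double-bonded to C3, which bears two methyl groups. Now you turn to the drawn double bonds: C3-C6 drops to a single bond, S4-O8 drops to a single bond, and C6-C9 rises to a double bond. The product is a sulfenate ester: O8 links S4 to C3, and C3 bears a vinyl group made of C6 and C9. At the saddle point C3, C6, C9, S4 and O8 form a ring of five atoms. The barriers told here are electronic energies, all at B3LYP-D3(BJ)/def2-SVP; as its zero a barrier has the reactant at its lowest located minimum; the structures are the gas-phase ones throughout, and a solvent model is laid on them in single-point calculations. For this step the calculation gives a barrier of 11.6 kcal/mol in the gas phase and of 14.8 kcal/mol in a conductor-like polarizable continuum model of acetonitrile; that makes a shift of +3.2 kcal/mol. In the class as counted, 157 steps, the shifts centre on a median of +2.8 kcal/mol, with eight of ten inside +1.9 kcal/mol to +3.4 kcal/mol; this step is one of the counted; it lies within that span. When a further step of the class is taken up, the barrier in the gas phase plus 2.8 kcal/mol serves as the estimate of the one in the conductor-like model of acetonitrile; the margin that goes with the estimate is 0.9 kcal/mol (so far does the span reach from its median); such a margin leaves the continuum model's own error aside. On the present step 11.6 kcal/mol plus 2.8 kcal/mol comes out at 14.4 kcal/mol, while the conductor-like model of acetonitrile gives 14.8 kcal/mol; the gap, 0.4 kcal/mol, lies inside the margin; with nothing added the gap would be 3.2 kcal/mol. With the geometries unchanged, a better level, ωB97M-V/def2-TZVP, gives this step a gas-phase barrier of 24.3 kcal/mol.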